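At the reactant end of the path stand two molecules, a nitrile ylide and an alkene, and the reaction as drawn joins them: `[CH:2]#[N+:6][CH2-:5].CC(C)O[CH:1]=[C:4](C)C>>CC(C)O[C@H:1]1[CH:2]=[N:6][CH2:5][C:4]1(C)C`.

The step drawn here, read from left to right, is a 1,3-dipolar cycloaddition of a nitrile ylide to an alkene.

In the ylide a chain of three atoms runs from C2 through N6 to C5. C2 carries one hydrogen and a triple bond to N6, N6 bears a formal positive charge, and C5 is a methylene end with a formal negative charge. In the alkene, C1 carries one hydrogen and the oxygen of an isopropoxy group, while C4 carries two methyl groups. C1 and C4 are joined by a double bond.

Two bonds form in the drawing, C2-C1 and C5-C4, and they tie the two ends of the ylide chain to the two alkene carbons. C1-C4 drops to a single bond. In the product C2 is doubly bonded to N6, and the formal charges are gone. The product holds a five-membered ring. It runs C1, C2, N6, C5, C4 and back to C1: three atoms from the ylide, two from the alkene. The isopropoxy group and the two methyl groups stay on the atoms that carry them in the drawing.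

Two conventions hold for the numbers along the way. Unless something else is named, an energy here is an electronic energy at B3LYP-D3(BJ)/def2-SVP in the gas phase and a barrier is counted from the complex of the two partners. Bond orders are Wiberg bond orders in the IAO basis. The path has a single stage.

How far do C2 and C5 stand from their partners C1 and C4 at the opening of the stretch in which the bonds change? The point at 2% of the stretch of the path in which the bonds change has an electronic energy at B3LYP-D3(BJ)/def2-SVP in the gas phase of 8.9 kcal/mol above the complex of the two partners, with 2.81 Å for C2-C1 (bond order 0.05), 2.66 Å for C5-C4 (0.06).

Where does the transition state lie? The transition state is reached at 31% of the stretch of the path in which the bonds change. The two forming bonds have made 28% of their change in bond order at the transition state, on average: by that measure (under 40% early, over 60% late) it is early; where it lies on the way, in per cent of the stretch, is another measure.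

How high does the transition state stand? The calculation gives a barrier of 15.3 kcal/mol at B3LYP-D3(BJ)/def2-SVP in the gas phase, in electronic energy, above the complex of the two partners, next to a barrier of 17.3 kcal/mol at ωB97M-V/def2-TZVP//B3LYP-D3(BJ)/def2-SVP in the gas phase, in electronic energy, above the complex of the two partners.

What do C2-C1 and C5-C4 look like beyond the transition state? The point at 49% of the stretch of the path in which the bonds change has an electronic energy at B3LYP-D3(BJ)/def2-SVP in the gas phase of 9.6 kcal/mol above the complex of the two partners, with 2.37 Å for C2-C1 (bond order 0.46), 2.05 Å for C5-C4 (0.59).

From the point at 49% of that stretch the energy has 66.3 kcal/mol yet to fall to the minimum at the product end of the path. The step as drawn has a -56.7 kcal/mol reaction energy at B3LYP-D3(BJ)/def2-SVP in the gas phase, in electronic energy, between the minima at the two ends of the path. On the same geometries the more reliable ωB97M-V/def2-TZVP gives this step a reaction energy of -65.3 kcal/mol.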